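`Fc1ccc([C:2]2=[C:6](C(F)(F)F)[C@H:4]3CC[C@@H:1]2[C:5]3=[O:8])cc1`

A para-fluorophenyl group on C2, a trifluoromethyl group on C6 and a ketone oxygen, O8, on C5 are the groups that the drawing places at the reacting atoms of `Fc1ccc([C:2]2=[C:6](C(F)(F)F)[C@H:4]3CC[C@@H:1]2[C:5]3=[O:8])cc1>>[O+:8]#[C-:5].Fc1ccc([C:2]2=[CH:1]CC[CH:4]=[C:6]2C(F)(F)F)cc1`. The step drawn here, read from left to right, is a cheletropic loss of carbon monoxide from a cyclic ketone to a diene. The reactant `[O:8]=[C:5]1[C@H:1]2CC[C@@H:4]1[C:6](C(F)(F)F)=[C:2]2c1ccc(F)cc1` is a bicyclic ketone. C1 and C4 are its two ring-junction carbons, each carrying one hydrogen, and three bridges join them: the carbonyl carbon C5 alone, the alkene carbons C2 and C6, and two methylene groups. C2 is bonded to C1, and C6 is bonded to C4, with a double bond between C2 and C6. The fluorophenyl-bearing carbon therefore stands next to C1, and the trifluoromethyl-bearing carbon stands next to C4. C5 has three neighbours, C1, C4 and O8. The two methylene groups appear in none of the bond changes and remain the link between C1 and C4. Two bonds break, C1-C5 and C4-C5, and these are the two bonds that tie the carbonyl carbon to the frame. C5 and O8 leave as carbon monoxide, `[C-:5]#[O+:8]`, in which C5-O8 is drawn as a triple bond, where the ketone has a double bond. The six-membered carbon ring of the reactant remains in the diene `Fc1ccc([C:2]2=[CH:1]CC[CH:4]=[C:6]2C(F)(F)F)cc1`, with two new double bonds: C1-C2 rises to a double bond, C6-C4 rises to a double bond, and C2-C6 drops to a single bond. C1 and C4 are now alkene carbons with one hydrogen each. Counted from the reactant at its lowest located minimum: electronic energies, gas phase, geometries from B3LYP-D3(BJ)/def2-SVP throughout. From B3LYP/def2-SVP to B3LYP-D3(BJ)/def2-SVP this step's barrier goes from 36.7 kcal/mol to 35.7 kcal/mol: by -1.0 kcal/mol. For that change the class's median is -1.1 kcal/mol over 378 steps computed alike; eight of ten lie between -1.8 kcal/mol and -0.6 kcal/mol; this step lies inside that span. Add the class's median to a barrier at B3LYP/def2-SVP: in eight of ten or more of these steps the sum lay within 0.7 kcal/mol of the barrier at B3LYP-D3(BJ)/def2-SVP; on a next step of the class allow for as much. On this step itself 36.7 kcal/mol with the median added gives 35.6 kcal/mol, 0.1 kcal/mol from the 35.7 kcal/mol at B3LYP-D3(BJ)/def2-SVP: within that allowance.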